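I read the drawing first: `C1CC1[N+:5](=[CH2:2])[O-:8].Clc1cccc([C:7]#[CH:9])c1>>Clc1cccc([C:7]2=[CH:9][O:8][N:5](C3CC3)[CH2:2]2)c1`. The cyclopropyl group sits on N5, the nitrogen between C2 and O8. C2 is a bare methylene end. On the alkyne, C7 carries the aryl ring and C9 carries only hydrogen. C2-C7 forms, O8-C9 forms, and a five-membered ring closes.

The other member uses the alkyne `[CH:9]#[C:7]c1c(F)c(F)c(F)c(F)c1F`. The nitrone stays as drawn, `C=[N+]([O-])C1CC1`. I have one change: the 3-chlorophenyl group gives way to the pentafluorophenyl group. That group stands directly on a reacting atom, C7, which gains a bond.

Before any number, I take up a blind forecast made from the structures alone. The forecaster reasoned that a nitrone would react best with a partner that had a low-lying vacant orbital. The forecaster thought the 3-chlorophenyl ring would leave the triple bond fairly ordinary. The forecaster expected five fluorines to lower that vacant orbital strongly and to make C9 the more electrophilic carbon. It reasoned that this bias would favour the O8-C9 bond. The forecaster concluded that the pentafluorophenyl member would have the lower barrier, and it guessed a definite size for the gap.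

I fix the terms for every energy: here the level is ωB97M-V/def2-TZVP//B3LYP-D3(BJ)/def2-SVP in the gas phase, energies are told in electronic energy and a barrier is measured from the separated molecules, save where something else is named. On the direction of the effect, the blind forecast that the pentafluorophenyl member would have the lower barrier holds: the barrier in electronic energy above the separated molecules at ωB97M-V/def2-TZVP//B3LYP-D3(BJ)/def2-SVP in the gas phase for the 3-chlorophenyl member, 14.1 kcal/mol, is higher than that for the pentafluorophenyl member, 11.9 kcal/mol. In the calculation, the barrier in electronic energy above the separated molecules at ωB97M-V/def2-TZVP//B3LYP-D3(BJ)/def2-SVP in the gas phase of the 3-chlorophenyl member lies 2.2 kcal/mol above that of the pentafluorophenyl member. The blind forecast of 3.0 kcal/mol for the gap by which the pentafluorophenyl member would lie below the other, both barriers taken in electronic energy above the separated molecules at ωB97M-V/def2-TZVP//B3LYP-D3(BJ)/def2-SVP in the gas phase, came out 0.8 kcal/mol too large, which counts as a hit.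

Now I go to the transition states, one bond at a time. C7 holds the changed group. My question goes to C2-C7. In the optimised structures, C2-C7 at the transition state of the 3-chlorophenyl member, 2.21 Å, is shorter than that bond at the transition state of the pentafluorophenyl member, 2.26 Å.

O8-C9 is my next bond. The bond orders are of Wiberg's kind, in the IAO basis, at B3LYP-D3(BJ)/def2-SVP. I set the members side by side once more: the two members are about the same in the O8-C9 distance, the share of its change in bond order that C2-C7 has made and the share of its change in bond order that O8-C9 has made, all at the transition state.

How do the two new bonds stand against each other within one structure? O8-C9 and C2-C7 are about equally far along at the transition state of the 3-chlorophenyl member. I put the same question to the other member. O8-C9 and C2-C7 are about equally far along at the transition state of the pentafluorophenyl member.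

Where on the path does the saddle point sit? The transition state is early in both members.

I follow the step to its end, the closed ring. The reaction energy in electronic energy between the separate, relaxed molecules of the two sides at ωB97M-V/def2-TZVP//B3LYP-D3(BJ)/def2-SVP in the gas phase for the 3-chlorophenyl member, -51.1 kcal/mol, is higher than that for the pentafluorophenyl member, -53.4 kcal/mol.

One check remains. The barrier in electronic energy above the separated molecules at B3LYP-D3(BJ)/def2-SVP in the gas phase for the pentafluorophenyl member, 7.4 kcal/mol, is lower than that for the 3-chlorophenyl member, 9.7 kcal/mol.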